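`[CH:5]#[N+:7][CH2-:9].CNC(=O)[CH:2]=[CH2:4]>>CNC(=O)[C@H:2]1[CH:5]=[N:7][CH2:9][CH2:4]1`

`[CH:5]#[N+:7][CH2-:9].N#CC[CH:2]=[CH2:4]>>N#CC[C@H:2]1[CH:5]=[N:7][CH2:9][CH2:4]1`

Taken from left to right as drawn, each of the two reactions is a 1,3-dipolar cycloaddition of a nitrile ylide to an alkene.

One group separates the two reactions: the methylcarbamoyl member carries a methylcarbamoyl group on C2, and the cyanomethyl member carries a cyanomethyl group on that atom. On the left-hand side of each reaction stand two molecules: the nitrile ylide, whose heavy atoms are C5, N7 and C9, and an alkene with the double bond C2-C4. On the right-hand side stands one molecule, built on a five-membered ring of C2, C5, N7, C9 and C4. Two bonds form, C5-C2 and C9-C4. C2-C4 drops to a single bond, the triple bond of the nitrile ylide appears as a carbon-nitrogen double bond in the ring, and the formal charges of the nitrile ylide are gone. In the methylcarbamoyl member the carbonyl carbon of the group is bonded to C2; in the cyanomethyl member the methylene carbon of the group is. On the left-hand side the group sits on an alkene carbon, on the right-hand side on a ring carbon, and on each side that carbon is C2, an atom whose bonds change.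

At neither level is a structure relaxed again: reactants and products stand as optimised at B3LYP-D3(BJ)/def2-SVP; the four reaction energies are electronic energies, computed for the gas phase; for both members the reaction energy is taken between the separate, relaxed molecules of the two sides, right-hand side less left-hand side; lower means further towards the negative; at 1.0 kcal/mol or less apart, two reaction energies are too close to call. For the reaction energy at B3LYP/def2-SVP the calculation returns -64.2 kcal/mol for the methylcarbamoyl member and -65.4 kcal/mol for the cyanomethyl member; the difference comes to 1.2 kcal/mol, and the lower value belongs to the cyanomethyl member. At B3LYP-D3(BJ)/def2-SVP the methylcarbamoyl member shows a reaction energy of -69.7 kcal/mol, the cyanomethyl member one of -70.5 kcal/mol; with a difference of 0.8 kcal/mol no lower member is named. The difference, the cyanomethyl member's reaction energy less the methylcarbamoyl member's, is itself a reaction energy: that of a formal exchange, the cyanomethyl member's reaction run forwards and the methylcarbamoyl member's run backwards. Putting B3LYP-D3(BJ)/def2-SVP in place of B3LYP/def2-SVP shifts the methylcarbamoyl member's reaction energy by -5.5 kcal/mol and the cyanomethyl member's by -5.1 kcal/mol; the difference reads -1.2 kcal/mol at B3LYP/def2-SVP and -0.8 kcal/mol at B3LYP-D3(BJ)/def2-SVP and so changes by 0.4 kcal/mol. For 328 counted pairs from 315 reactions of the class, a reaction energy shifts by 7.4 kcal/mol in the median, a difference by 0.7 kcal/mol (sizes only); eight in ten differences change by 1.3 kcal/mol at most; 192 pairs can be ranked at B3LYP/def2-SVP, and at B3LYP-D3(BJ)/def2-SVP the ranking is unchanged in 170, reversed in 2 and lost, as too close, in 20; this pair was itself counted for the class. Given a further pair from this class, take the difference at B3LYP-D3(BJ)/def2-SVP to be its value at B3LYP/def2-SVP: within 1.3 kcal/mol of that value eight times out of ten; the lower member stays the lower in 170 of 192 pairs that can be ranked; for a single reaction energy the median shift is 7.4 kcal/mol: at least twice a difference's 0.7 kcal/mol; the accuracy of either level is not what these counts test. Carried over unchanged, this pair's difference would be off by 0.4 kcal/mol, within the 1.3 kcal/mol allowed; the ranking that can be given at B3LYP/def2-SVP, with the cyanomethyl member lower, is too close to call at B3LYP-D3(BJ)/def2-SVP.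

How often such an estimate holds was counted on some computed cases of the class; for further cases it may hold less often.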